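`c1ccc(O[C:4](/[CH:3]=[CH:1]\[CH:2]=[CH2:5])=[CH2:9])cc1>>c1ccc(O[C:4]2=[CH:3][CH:1]=[CH:2][CH2:5][CH2:9]2)cc1`

`COC(=O)N[C:4](/[CH:3]=[CH:1]\[CH:2]=[CH2:5])=[CH2:9]>>COC(=O)N[C:4]1=[CH:3][CH:1]=[CH:2][CH2:5][CH2:9]1`

The two reactions drawn here belong to one class: read from left to right, each is a 6 pi electrocyclic ring closure.

Both the phenoxy member and the methoxycarbonylamino member share one reacting skeleton: an open carbon chain running C5, C2, C1, C3, C4, C9, with double bonds at C5-C2, C1-C3 and C4-C9 and single bonds at C2-C1 and C3-C4. Each molecule is a conjugated triene with methylene ends at C5 and C9. The two ends of the chain join: C5-C9 forms, the one new bond as drawn, and no bond breaks. In the same step, C5-C2, C1-C3 and C4-C9 each drops to a single bond, and C2-C1 and C3-C4 each rises to a double bond. The one group that differs stands on C4. In the phenoxy member, C4 carries an oxygen that links it to a phenyl ring. In the methoxycarbonylamino member, C4 carries a nitrogen with one hydrogen, and that nitrogen is bonded to a carbonyl carbon bearing a methoxy group. C4 stands directly next to C9, one of the two atoms joined by the new bond. Each product is a cyclohexadiene, a six-membered carbocycle, and it keeps its group on C4, now doubly bonded to C3.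

The numbers compared are electronic energies in the gas phase; a gap is called only where it is larger than 1.0 kcal/mol; each structure is the one optimised at B3LYP-D3(BJ)/def2-SVP, whatever the level of its energy; either member's barrier starts from the reactant at its lowest located minimum.

The barriers at M06-2X/def2-TZVP are 29.5 kcal/mol for the phenoxy member and 27.0 kcal/mol for the methoxycarbonylamino member; between the two lies a gap of 2.5 kcal/mol, the methoxycarbonylamino member being the lower.

At ωB97M-V/def2-TZVP, the phenoxy member has a barrier of 29.3 kcal/mol and the methoxycarbonylamino member one of 26.8 kcal/mol; between the two lies a gap of 2.5 kcal/mol, the methoxycarbonylamino member being the lower.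

From M06-2X/def2-TZVP to ωB97M-V/def2-TZVP the phenoxy member's barrier moves by -0.2 kcal/mol and the methoxycarbonylamino member's by -0.2 kcal/mol; the gap, the methoxycarbonylamino member's barrier less the phenoxy member's, stays at -2.5 kcal/mol: unchanged to the tenth.

Over 108 counted pairs, made of 88 reactions of this class, the sizes of the moves have these medians: 0.2 kcal/mol for a barrier, 0.3 kcal/mol for a gap; for eight of ten gaps the move is 0.4 kcal/mol or less; where the gap is called at M06-2X/def2-TZVP, in 64 pairs, the order holds at ωB97M-V/def2-TZVP in 50, turns in none and is too close to call in 14; this pair is one of those counted.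

With a further pair of the class in view, the gap at M06-2X/def2-TZVP carries over to ωB97M-V/def2-TZVP as it is, within 0.4 kcal/mol in eight cases of ten; a single barrier moves no further here than a gap: 0.2 kcal/mol in the median against 0.3 kcal/mol; these numbers are on the change of level alone, not on how true either level is.

For this pair the gap's move is 0.0 kcal/mol: within the 0.4 kcal/mol that covers eight cases of ten; and the order stands: the lower barrier is the methoxycarbonylamino member's at M06-2X/def2-TZVP and at ωB97M-V/def2-TZVP.

How often such an estimate holds was counted on some computed cases of the class; for further cases it may hold less often.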